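`N#Cc1cccc([C:3]([C:4]2=[C:6]([CH3:1])CCC2)=[O:8])c1>>N#Cc1cccc(/[C:3](=[C:4]2\CCC[C:6]2=[CH2:1])[OH:8])c1`

`CC(C)[C:3]([C:4]1=[C:6]([CH3:1])CCC1)=[O:8]>>CC(C)/[C:3](=[C:4]1\CCC[C:6]1=[CH2:1])[OH:8]`

The two reactions drawn here belong to one class: read from left to right, each is a [1,5] sigmatropic shift of hydrogen from a methyl group, cis to the carbonyl group, to the oxygen of an enone or enal, giving a dienol.

The single change between the two structures is the group on C3: a benzene ring with a cyano substituent in the 3-cyanophenyl member, and a branched three-carbon group in the isopropyl member. Each reactant is a ketone built on a cyclopentene ring, a five-membered carbocycle in which C6-C4 is the double bond and three methylene groups complete the ring. C6 carries the methyl group, C1. C4 carries the carbonyl carbon C3, whose oxygen is O8.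

In both reactions the hydrogen H1 passes from C1 to O8: H1-C1 breaks and H1-O8 forms. Along the chain between these two ends, C1-C6 rises to a double bond, C6-C4 drops to a single bond, C4-C3 rises to a double bond and C3-O8 drops to a single bond.

The varied group sits directly on C3, an atom with two of these changing bonds, and next to O8, the atom that receives H1. Its own bond to C3 stays a single bond in both reactions. In the 3-cyanophenyl member, the cyano group stands further off, at the meta position of the ring.

Each product is a dienol on a cyclopentane ring. C6 bears the exocyclic methylene group C1, and C4 is doubly bonded to the exocyclic carbon C3, which holds the hydroxyl group and the varied group.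

The barriers are given in electronic energy, in the gas phase; one set of geometries, from B3LYP-D3(BJ)/def2-SVP, serves both levels; two barriers that lie 1.0 kcal/mol or less apart count as too close to call; both members' barriers are counted from the reactant at its lowest located minimum. The 3-cyanophenyl member comes to a barrier of 28.4 kcal/mol at B3LYP/def2-SVP, the isopropyl member to one of 29.5 kcal/mol; the gap is 1.1 kcal/mol, and the lower barrier is the 3-cyanophenyl member's. At B3LYP-D3(BJ)/def2-SVP one finds a barrier of 28.7 kcal/mol for the 3-cyanophenyl member and of 29.2 kcal/mol for the isopropyl member: the two lie 0.5 kcal/mol apart, too close to call. With the change of level the 3-cyanophenyl member's barrier moves by +0.3 kcal/mol and the isopropyl member's by -0.3 kcal/mol: the gap (the isopropyl member's barrier less the 3-cyanophenyl member's) goes from +1.1 kcal/mol to +0.5 kcal/mol and so moves by 0.6 kcal/mol. Across 93 counted pairs of 86 reactions in this class, by size, the median move is 0.3 kcal/mol for a barrier and 0.2 kcal/mol for a gap, and eight gaps of ten move by 0.3 kcal/mol or less; of the 40 pairs whose gap is called at B3LYP/def2-SVP, the order at B3LYP-D3(BJ)/def2-SVP is the same in 31, the reverse in none and too close to call in 9; this pair is among those counted. Should a further pair of this class come up, what the gap is at B3LYP/def2-SVP serves as the estimate at B3LYP-D3(BJ)/def2-SVP, and eight of ten stay within 0.3 kcal/mol of that; a barrier by itself moves by 0.3 kcal/mol in the median, more than a gap (0.2 kcal/mol) but less than twice as far; these numbers leave aside how near either level comes to the truth. Worked on this pair: a move of 0.6 kcal/mol, beyond the allowance of 0.3 kcal/mol; the order of the two is called at B3LYP/def2-SVP and too close to call at B3LYP-D3(BJ)/def2-SVP.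

How often such an estimate holds was counted on some computed cases of the class; for further cases it may hold less often.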